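The forecaster could see the structures and which bonds change; it could see no number. The step as drawn is this: `COC[Si:1](C)(C)[CH2:4][C:6]#[N:9]>>COC[Si:1](C)(C)[N:9]=[C:6]=[CH2:4]`.

As drawn, from left to right, this step is a 1,3 shift of silicon from carbon to nitrogen in alpha-silyl nitriles.

What does the drawing itself settle? Silicon carries two methyl groups and a methoxymethyl group on both sides of the arrow. It sits on C4 in the reactant and on N9 in the product. Si1-C4 breaks and Si1-N9 forms. C4-C6 rises to a double bond, and C6-N9 drops from a triple to a double bond.

What route would silicon take between the two ends of the chain? The forecaster pictured a cyclic arrangement of Si1, C4, C6 and N9. It expected silicon to be in a bridged, roughly pentacoordinate state touching C4 and N9 at once.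

How high should the climb be? The forecaster reasoned that the carbon end would have to be loosened while the nitrogen end was only partly formed. It also expected acute angles at Si1 and C6 to add to the cost. The forecaster judged that these two demands would fix the height of the barrier.

Where on the path should the saddle point lie? The forecaster reasoned that reactant and product should be close in energy. It concluded that the transition state should sit roughly midway along the path.

What lengths should the two bonds to silicon have there? The forecaster expected Si1-C4 to be stretched well beyond its normal length. It reasoned that Si1-N9 should be the shorter of the two distances because that bond would reach a shorter normal length. Both distances should describe a nearly symmetric bridge.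

Now the height. Unless the sentence names something else, read every energy as electronic energy at ωB97M-V/def2-TZVP on geometries from B3LYP-D3(BJ)/def2-SVP in the gas phase and every barrier as measured from the minimum at the reactant end of the path. Over five levels, the barrier in electronic energy above the minimum at the reactant end of the path in the gas phase, always with the saddle point and the minima on both sides as optimised at B3LYP-D3(BJ)/def2-SVP, comes to 52.1 kcal/mol at B3LYP-D3(BJ)/def2-SVP, 51.4 kcal/mol at M06-2X/6-311+G(d,p), 50.8 kcal/mol at M06-2X/6-31G(d), 51.2 kcal/mol at PBE0-D3(BJ)/def2-SVP and 50.0 kcal/mol at ωB97M-V/def2-TZVP. The blind forecast of 33.0 kcal/mol for the barrier in electronic energy above the minimum at the reactant end of the path at ωB97M-V/def2-TZVP//B3LYP-D3(BJ)/def2-SVP in the gas phase came out 17.0 kcal/mol too low.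

And the product end of the path? The calculation arrives there with a reaction energy that comes to 9.0 kcal/mol in electronic energy between the minima at the two ends of the path at ωB97M-V/def2-TZVP//B3LYP-D3(BJ)/def2-SVP in the gas phase. At this level the product lies further above the reactant than the forecaster's guess of close energies suggested.

Is the saddle point a true one, and how many stages does the path have? The optimised structure has a single imaginary frequency of 355i cm-1. The path runs in one stage.

Next, the bond that is lost. The reactant has Si1-C4 measuring 1.92 Å at the reactant end of the path, and the saddle point has Si1-C4 measuring 2.42 Å at the transition state. The forecast of 2.35 Å for Si1-C4 came out 0.07 Å too short, which counts as a hit.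

The bond that is made comes next. The product has Si1-N9 measuring 1.77 Å at the product end of the path, and the saddle point has Si1-N9 measuring 2.32 Å at the transition state. The forecast of 2.25 Å for Si1-N9 came out 0.07 Å too short, which counts as a hit.

What happens to the charges on the way to the saddle point? Bond orders are Wiberg bond orders in the IAO basis and charges are IAO charges, at B3LYP-D3(BJ)/def2-SVP. Silicon goes from a charge of 1.14 e on Si1 at the reactant end of the path to a charge of 1.28 e on Si1 at the transition state. The nitrogen goes from a charge of -0.26 e on N9 at the reactant end of the path to a charge of -0.38 e on N9 at the transition state.

How far have the bonds come? The saddle point has Si1-N9 with a bond order of 0.19 and Si1-C4 with a bond order of 0.24. Within the chain it has C4-C6 with a bond order of 1.30 and C6-N9 with a bond order of 2.36. Si1-N9 has covered 22% of the way to its product bond order, and Si1-C4 has covered 73% of the way to its product bond order. Si1-C4 is further along than Si1-N9 at the transition state. On average the two forming and breaking bonds stand at 47% of their change in bond order at the transition state, and the calculation assigns a synchronicity of 0.46 at the transition state.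

That leaves the place of the saddle point on the path. The blind forecast that the transition state would be central holds: the transition state is central.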